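Student: If you saw only the drawn structures of this methane loss from an ether, how close would you get to the barrier and to the geometry at the top?

Let us begin with what the forecaster could see, and what not. It had the labelled reaction `CC(C)[O:8][CH2:5][CH3:4]>>CC(C)[O+:8]=[CH-:5].[CH4:4]`, the list of bonds that change, the method and the medium. It saw nothing of what the calculation gave. Reading the drawing is free to anyone. C5 carries H5, the methyl carbon C4 and the oxygen O8. C4-C5 breaks, C5-H5 breaks, and C4-H5 forms, so that methane `[CH4:4]` leaves and `[CH-:5]=[O+:8]C(C)C` stays. C4, C5 and H5 make up a three-membered ring at the transition state, and O8 lies outside it.

From there the forecaster reasoned as follows. It thought that the carbon-carbon bond to be broken is strong and that moving a hydrogen across three centres would be costly. It reasoned that the carbene left on C5 should lie high in energy even with the help of the oxygen lone pair. The forecaster concluded that the barrier should be very high. The forecaster argued that a transition state on such a climb should look like the products. It expected C4-C5 to be largely broken there, and it expected C4-H5 to be well formed.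

Now the geometry. The optimised saddle point shows C4-H5 measuring 1.42 Å at the transition state, and at the end of the path stands C4-H5 measuring 1.10 Å at the product end of the path. On this distance, the blind forecast of 1.35 Å for C4-H5 at the transition state came out 0.07 Å too short, which counts as a hit. The carbon-carbon bond starts with C4-C5 measuring 1.52 Å at the reactant end of the path, and the saddle point has C4-C5 measuring 2.27 Å at the transition state. The forecast of 2.15 Å for C4-C5 came out 0.12 Å too short, which counts as a hit. The bond that gives up the hydrogen comes with its own comparison: C5-H5 at the transition state, 1.22 Å, is shorter than C4-H5, 1.42 Å. The motion across the top belongs to a single imaginary frequency of 1222i cm-1, and of the stretching of the three forming and breaking bonds in the imaginary mode, C4-H5 makes up 79%.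

How high is the climb? A convention is needed before any energy: energies are given in electronic energy at ωB97M-V/def2-TZVP//B3LYP-D3(BJ)/def2-SVP in the gas phase, unless something else is named, and a barrier is counted from the minimum at the reactant end of the path. Two other functionals can be set beside the main one on the same geometries. One yields a barrier in electronic energy above the minimum at the reactant end of the path at B3LYP-D3(BJ)/def2-SVP in the gas phase that comes to 82.6 kcal/mol. Another yields a barrier in electronic energy above the minimum at the reactant end of the path at M06-2X/def2-TZVP//B3LYP-D3(BJ)/def2-SVP in the gas phase that comes to 87.3 kcal/mol. The reference method arrives at a barrier in electronic energy above the minimum at the reactant end of the path at ωB97M-V/def2-TZVP//B3LYP-D3(BJ)/def2-SVP in the gas phase that comes to 86.3 kcal/mol. As for the height, the blind forecast of 88.0 kcal/mol for the barrier in electronic energy above the minimum at the reactant end of the path at ωB97M-V/def2-TZVP//B3LYP-D3(BJ)/def2-SVP in the gas phase came out 1.7 kcal/mol too high, which counts as a hit.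

What remains is how far the bonds have come at the top. For that question, charges are IAO charges and bond orders are Wiberg bond orders in the IAO basis, at B3LYP-D3(BJ)/def2-SVP. Bond by bond, C4-H5 stands at 33% of its change in bond order at the transition state, C5-H5 stands at 34% of its change in bond order, and C4-C5 stands at 44% of its change in bond order. Across them, on average the three forming and breaking bonds stand at 37% of their change in bond order. Regarding the place of the saddle point on the path, the blind forecast that the transition state would be late does not hold: the transition state is early.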